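What sits at the reacting atoms can be read off the drawing: `CC(=O)[CH:2]=[N+:6]=[N-:3].c1coc([C:4]#[N:8])n1>>CC(=O)[C@@H:2]1[N:6]=[N:3][N:8]=[C:4]1c1ncco1`.

As drawn, from left to right, this step is a 1,3-dipolar cycloaddition of a diazo compound to a nitrile.

Which groups stand on the diazo side? C2 is the diazo carbon. It bears one hydrogen and an acetyl group, whose carbonyl carbon is bonded directly to C2. Next to C2 stands N6, the central nitrogen, with a formal plus charge. Beyond N6 lies the terminal nitrogen N3, with a formal minus charge. The methyl and carbonyl parts of the acetyl group take no part in the bond changes.

Which groups stand on the nitrile side? C4 and N8 are the carbon and the nitrogen of the cyano group, joined by a triple bond. N8 is terminal and bears nothing else. C4 is bonded to the oxazole ring, at the ring carbon that lies between the ring oxygen and the ring nitrogen. That five-membered ring is drawn alike on both sides of the arrow.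

Which atoms pair up? The carbon end of the diazo chain meets the carbon of the cyano group, and the nitrogen end meets the nitrogen of the cyano group. C2-C4 forms, and N3-N8 forms. C2-N6 drops to a single bond, and C4-N8 drops to a double bond.

What is new in the product? A five-membered ring of two carbons and three nitrogens, running C2, N6, N3, N8, C4 and back to C2. C2 is now a stereocentre that keeps its hydrogen and its acetyl group, C4 keeps the oxazole ring, and the formal charges are gone.

Geometries from B3LYP-D3(BJ)/def2-SVP; on them electronic energies in the gas phase, barriers from the separated molecules. 17.6 kcal/mol at B3LYP-D3(BJ)/def2-SVP, 20.5 kcal/mol at ωB97M-V/def2-TZVP: this step's barrier moves by +2.9 kcal/mol between the two. Its class, 44 steps computed alike, has a median of +3.5 kcal/mol for that change, with eight of ten from +2.9 kcal/mol to +6.3 kcal/mol: this step lies at the lower edge of that span. The barrier at B3LYP-D3(BJ)/def2-SVP with the class's median added came within 2.8 kcal/mol of the barrier at ωB97M-V/def2-TZVP in eight of ten or more of these steps: allow for as much on a next step of the class. This step's own sum, 21.1 kcal/mol, misses its barrier at ωB97M-V/def2-TZVP by 0.6 kcal/mol: within the allowance; taken as it is, the barrier at B3LYP-D3(BJ)/def2-SVP misses that at ωB97M-V/def2-TZVP by 2.9 kcal/mol; this step is itself among the 44 steps counted.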